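At the reactant end of the path, before any bond has started to change, two molecules are present, and the reaction as drawn is `C[C:5]#[N+:7][CH2-:2].CO[C:8]#[C:9]C>>CO[C:8]1=[C:9](C)[C:5](C)=[N:7][CH2:2]1`. The step drawn here, read from left to right, is a 1,3-dipolar cycloaddition of a nitrile ylide to an alkyne. In the nitrile ylide `C[C:5]#[N+:7][CH2-:2]`, C5 carries a methyl group and is joined by a triple bond to N7, which bears a formal positive charge. N7 is bonded in turn to C2, a methylene end with a formal negative charge. C2, N7 and C5 thus form a chain of three atoms, with C2 and C5 at its two ends. In the alkyne `CO[C:8]#[C:9]C`, C8 carries a methoxy group, C9 carries a methyl group, and C9-C8 is a triple bond. The product as drawn, `CO[C:8]1=[C:9](C)[C:5](C)=[N:7][CH2:2]1`, holds a five-membered ring with one nitrogen atom and no formal charge. Its ring is built from the chain of three atoms and the two alkyne carbons: C5 is joined to C9, and C2 to C8. Two bonds form, C5-C9 and C2-C8, and none of the drawn bonds breaks. C9-C8, a triple bond on the left, stands as a double bond in the ring, and N7 is joined to C5 by a double bond there. The methoxy group stays on C8, and the methyl groups stay on C9 and C5.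

To follow these atoms along the path, two conventions are needed. What follows is electronic energy at B3LYP-D3(BJ)/def2-SVP in the gas phase, with each barrier counted from the complex of the two partners, wherever nothing else is named. Bond orders are Wiberg bond orders in the IAO basis. How far apart do C5 and C9 stand, and C2 and C8, at the start of the stretch in which the bonds change, and what is the energy there? At 1% of the stretch of the path in which the bonds change, the electronic energy at B3LYP-D3(BJ)/def2-SVP in the gas phase is 9.4 kcal/mol above the complex of the two partners, with C5-C9 at 2.78 Å (bond order 0.05), C2-C8 at 2.72 Å (0.06). Where along the path does the transition state lie? 24% of the stretch of the path in which the bonds change lies before the transition state. How high is that transition state? The calculation gives a barrier that comes to 12.4 kcal/mol above the complex of the two partners, in electronic energy at B3LYP-D3(BJ)/def2-SVP in the gas phase, beside a barrier that comes to 13.1 kcal/mol above the complex of the two partners, in electronic energy at ωB97M-V/def2-TZVP//B3LYP-D3(BJ)/def2-SVP in the gas phase. How far have the two forming bonds changed in bond order there? The two forming bonds have made 17% of their change in bond order at the transition state, on average: by that measure (under 40% early, over 60% late) it is early; where it lies on the way, in per cent of the stretch, is another measure. The path has a single stage.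

Where do C5-C9 and C2-C8 stand beyond the transition state? At 51% of the stretch of the path in which the bonds change, the electronic energy at B3LYP-D3(BJ)/def2-SVP in the gas phase is 2.5 kcal/mol below the complex of the two partners, with C5-C9 at 2.34 Å (bond order 0.51), C2-C8 at 1.96 Å (0.65). At 51% of that stretch the path is not yet at its end: the energy there lies 92.5 kcal/mol above the minimum at the product end of the path. The step carries a reaction energy that comes to -95.0 kcal/mol between the minima at the two ends of the path, in electronic energy at B3LYP-D3(BJ)/def2-SVP in the gas phase.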